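`O=[C:4]=[CH:8]/[CH:2]=[C:1](/c1cc(F)cc(F)c1)[CH:5]=[CH2:7]`

C4-C7 is the one bond that has to be made in `O=[C:4]=[CH:8]/[CH:2]=[C:1](/c1cc(F)cc(F)c1)[CH:5]=[CH2:7]>>O=[C:4]1[CH2:7][CH:5]=[C:1](c2cc(F)cc(F)c2)[CH:2]=[CH:8]1`, and none has to be broken. C8-C2 rises to a double bond. C1-C5 rises to a double bond. C4-C8, C2-C1 and C5-C7 each drop to a single bond.

In the drawn reactant C4 is the central carbon of the ketene unit, joined to the oxygen by one double bond and to C8 by another. C7 is the methylene end of the vinyl group on C1. C1 also bears the aromatic ring with its two fluorine atoms, and C2 links C1 to C8. C8 and C2 each carry one hydrogen, and C5 carries one as well. Read along the chain C4, C8, C2, C1, C5, C7, the atoms of the new bond are its two ends. Beside the aromatic ring the drawn product has a second six-membered ring, which holds the carbonyl group with a methylene group next to it.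

The step drawn here, read from left to right, is a six-electron ring closure of a dienylketene to a cyclohexa-2,4-dienone.

The bond to look at along the path is C4-C7. Barriers are counted from the minimum at the reactant end of the path; unless something else is named they are given in electronic energy, in the gas phase, at B3LYP-D3(BJ)/def2-SVP. The bond orders are of Wiberg's kind, in the IAO basis. In the calculation, with the eye on C4 and C7, 5% into the stretch of the path in which the bonds change, the electronic energy at B3LYP-D3(BJ)/def2-SVP in the gas phase stands at 3.3 kcal/mol above the minimum at the reactant end of the path; C4-C7 is 2.54 Å long (bond order 0.08).

Where on the stretch does the highest point of the climb lie? The transition state comes at 39% of the stretch of the path in which the bonds change. What separates C4 from C7 at that point? 39% into the stretch of the path in which the bonds change, the electronic energy at B3LYP-D3(BJ)/def2-SVP in the gas phase stands at 6.9 kcal/mol above the minimum at the reactant end of the path; C4-C7 is 2.20 Å long (bond order 0.28).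

How high does that point stand? The calculation finds a barrier of 6.9 kcal/mol in electronic energy above the minimum at the reactant end of the path at B3LYP-D3(BJ)/def2-SVP in the gas phase. Beside it stands a barrier of 10.7 kcal/mol in electronic energy above the minimum at the reactant end of the path at ωB97M-V/def2-TZVP//B3LYP-D3(BJ)/def2-SVP in the gas phase.

Is this transition state early or late? Judged by how far the bond changes have come, the transition state is early.

In how many stages do the bonds change? Along the path the bonds change in one stage.

Where along the stretch does C4-C7 stand at the middle of its change? C4-C7 is half changed at 55% of the stretch of the path in which the bonds change.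

Back to C4 and C7 in the calculation: 97% into the stretch of the path in which the bonds change, the electronic energy at B3LYP-D3(BJ)/def2-SVP in the gas phase stands at 20.3 kcal/mol below the minimum at the reactant end of the path; C4-C7 is 1.63 Å long (bond order 0.91). At 97% of that stretch the path is not yet at its end: the energy there lies 7.5 kcal/mol above the minimum at the product end of the path. The whole step has a reaction energy of -27.8 kcal/mol in electronic energy between the minima at the two ends of the path at B3LYP-D3(BJ)/def2-SVP in the gas phase.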